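Two groups sit on the ring of the reactant, `COC(=O)[C:9]1=[C:6](c2ccccc2F)[CH2:4][O:2][C:1](=O)[CH2:7]1`, and both stand on the carbons of its one carbon-carbon double bond. C9 carries a methyl ester group, attached through the ester's carbonyl carbon, and C6 carries a phenyl ring with a fluorine on the ring carbon adjacent to the point of attachment. Beside these two carbons stand two methylene groups. C4 is the methylene on C6, and its other neighbour is the ring oxygen O2. C7 is the methylene on C9, and its other neighbour is C1, the carbonyl carbon of the cyclic ester, which is also bonded to O2 and carries an oxygen outside the ring. The molecule is thus a six-membered cyclic ester, with five carbons and one oxygen in the ring.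

In this step the ring opens at two places, and one molecule gives two. The C7-C1 bond breaks, and the C4-O2 bond breaks as well. The fragment made up of C1, O2 and the carbonyl oxygen leaves as carbon dioxide, `O=[C:1]=[O:2]`, and in it O2-C1 rises to a double bond. The four remaining ring carbons stay linked as the chain C7, C9, C6, C4: C7-C9 rises to a double bond, C6-C4 rises to a double bond, and C9-C6 drops to a single bond. The product is the open-chain diene `[CH2:7]=[C:9]([C:6](=[CH2:4])c1ccccc1F)C(=O)OC`. Its two ends, C4 and C7, are terminal methylene groups that carry no substituent. The methyl ester group stays on C9 and the fluorophenyl group stays on C6, so these two groups now stand on the two inner carbons of the diene. As drawn, C4 and C7 each keep their two hydrogens.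

This reaction's class has a card, which rests on 38 reactions of our own computing; each is, as drawn, a retro-hetero-Diels-Alder loss of carbon dioxide from a 3,6-dihydro-2-pyranone to a diene, and has a path that joins its two ends; all of them start from a 3,6-dihydro-2-pyranone with groups at positions 4 and 5, and have an aryl or hetaryl group as their varied group; of this reaction the same holds, and the card was counted without it. At ωB97M-V/def2-TZVP//B3LYP-D3(BJ)/def2-SVP in the gas phase, all energies are electronic; a barrier counts from the minimum at the reactant end of the path. The card's barriers have a median of 44.5 kcal/mol, which is the card's estimate for this reaction; eight of ten lie between 43.0 kcal/mol and 48.5 kcal/mol. As an estimate for a member left out, the median of the others has a mean absolute error of 1.7 kcal/mol; for 71% of the members it lies within two kcal/mol. This reaction's barrier from the calculation itself is 50.0 kcal/mol. That lies over the upper end of the span of the card's middle eight tenths. The estimate came out 5.5 kcal/mol too low, a miss larger than the card's mean error of 1.7 kcal/mol. At the saddle point, for C7-C1 eight of ten of the card's reactions have 1.70 Å to 1.78 Å; their median, the estimate, is 1.75 Å, and the calculation gives 1.79 Å, 0.04 Å from it; for C4-O2 eight of ten of the card's reactions have 2.17 Å to 2.25 Å; their median, the estimate, is 2.22 Å, and the calculation gives 2.17 Å, 0.05 Å from it. As judged by how far its bonds have changed, the saddle point is central.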